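`C[N@@+:4](c1ccccc1)([CH2:2][C:8]#[CH:9])[O-:6]>>C[N:4](c1ccccc1)[O:6][CH:9]=[C:8]=[CH2:2]`

`C[N@@+:4](c1ccccc1Cl)([CH2:2][C:8]#[CH:9])[O-:6]>>C[N:4](c1ccccc1Cl)[O:6][CH:9]=[C:8]=[CH2:2]`

The two reactions shown share their class: either one, taken from left to right as drawn, is a [2,3] shift of propargylamine N-oxides to O-allenyl hydroxylamines.

Same in both reactions: the reacting skeleton and its labels. On the left-hand side of the phenyl member and of the 2-chlorophenyl member alike, N4 has a positive formal charge and holds a methyl group, an aryl ring, O6 and the methylene carbon C2. O6 carries the negative formal charge and has N4 as its one neighbour. C2 is bonded to C8, and C8 is triple-bonded to the terminal carbon C9. On the right-hand side, both formal charges are gone, and the three carbons make an allenyl chain on O6, with C2 as its methylene end. Bond changes, the same for both: C9-O6 forms and C2-N4 breaks; C8-C2 is single on the left and double on the right; C9-C8 is triple on the left and double on the right. The one group that changes is the aryl group: phenyl in the phenyl member, 2-chlorophenyl in the 2-chlorophenyl member. On each side it sits directly on N4, an atom of C2-N4. Its chlorine stands on the ring carbon next to the one bonded to N4.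

Lower means further towards the negative; at 1.0 kcal/mol or less apart, two reaction energies are too close to call; structures are not part of the comparison: reactants and products are those optimised at B3LYP-D3(BJ)/def2-SVP for both levels; only the level changes; the reaction energies stay electronic and in the gas phase; right-hand side less left-hand side, taken between the reactant and the product, each at its lowest located minimum: that is either member's reaction energy.

For the reaction energy at B3LYP/def2-SVP the calculation returns -28.6 kcal/mol for the phenyl member and -30.2 kcal/mol for the 2-chlorophenyl member, so that the 2-chlorophenyl member lies 1.6 kcal/mol lower.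

The phenyl member's reaction energy at B3LYP-D3(BJ)/def2-SVP amounts to -25.5 kcal/mol, the 2-chlorophenyl member's to -27.4 kcal/mol; the two differ by 1.9 kcal/mol, with the 2-chlorophenyl member the lower.

The 2-chlorophenyl member's reaction energy less the phenyl member's equals the energy of an exchange on paper, in which the 2-chlorophenyl member's reaction runs forwards and the phenyl member's backwards.

The step from B3LYP/def2-SVP to B3LYP-D3(BJ)/def2-SVP changes the reaction energy of the phenyl member by +3.1 kcal/mol and that of the 2-chlorophenyl member by +2.8 kcal/mol: the difference goes from -1.6 kcal/mol to -1.9 kcal/mol, a change of 0.3 kcal/mol.

The count for this class covers 46 pairs built from 36 reactions: this change of level shifts a reaction energy by 2.6 kcal/mol and the difference within a pair by 0.3 kcal/mol, median sizes; in eight pairs out of ten the difference changes by at most 0.5 kcal/mol; of 27 pairs with a lower member at B3LYP/def2-SVP, that member is still the lower at B3LYP-D3(BJ)/def2-SVP in 25, the other one in none, and the call is too close in 2; this pair was itself counted for the class.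

If a further pair from the class is to be judged, the difference at B3LYP/def2-SVP is kept as the estimate at B3LYP-D3(BJ)/def2-SVP, with 0.5 kcal/mol either way covering eight cases out of ten; the lower member stays the lower in 25 of 27 pairs that can be ranked; for a single reaction energy the median shift is 2.6 kcal/mol: at least twice a difference's 0.3 kcal/mol; the counts compare one setting with the other and give no verdict on either level.

The rule, applied to this pair, misses by 0.3 kcal/mol, within the 0.5 kcal/mol allowed; the ranking is the same both times: the 2-chlorophenyl member lies lower at B3LYP/def2-SVP and at B3LYP-D3(BJ)/def2-SVP.

How often such an estimate holds was counted on some computed cases of the class; for further cases it may hold less often.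

For steps of this kind the more reliable ωB97M-V/def2-TZVP puts the reaction energy about 6 kcal/mol higher than B3LYP-D3(BJ)/def2-SVP does.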